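A: Read the groups off `S(c1ccccc1)[c:9]1[cH:6][c:4]([n:10][n:12][c:13]1-c1ccccc1)[O:3][CH2:5][CH:11]=[CH2:8]>>c1ccccc1[C:13]1=[C:9](Sc2ccccc2)[C@@H:6]([C:4]([N:10]=[N:12]1)=[O:3])[CH2:8][CH:11]=[CH2:5]`. O3 sits on C4 and carries the allyl chain C5, C11, C8. C6, next to C4, bears the ring hydrogen. C9, next to C6, bears the phenylthio group, and C13 bears a phenyl group. N10 and N12 complete the six-membered ring.

B: Which bonds have to change?

A: C8-C6 forms and C5-O3 breaks. In the product O3 is a carbonyl oxygen on C4, C6 carries a hydrogen and the allyl chain through C8, C8-C11 has dropped to a single bond, and C11-C5 is a double bond.

A: The reaction is the Claisen rearrangement of an allyl aryl ether.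

B: What would one expect from these structures?

A: The forecaster reasoned that the main cost would be the diazine ring giving up its aromatic character. It judged the acyl azo unit of the product a poor energy sink and expected a clearly uphill step. The forecaster argued that the two ring nitrogens would make C6 a weaker nucleophile than a benzene carbon. It expected both features to add to the barrier.

B: And the geometry at the transition state?

A: The forecaster pictured a transition state with C5-O3 largely broken and C8-C6 only partly made. It reasoned that the uphill character would make both partial bonds slightly shorter than in a very early transition state, a mistake in the case of C5-O3, since a later transition state has a longer breaking bond.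

B: How long are those two bonds in the calculation?

A: The computed structure shows a C8-C6 separation of 2.12 Å and C5-O3 at 2.07 Å at the saddle point. For scale, the calculation gives C5-O3 measuring 1.44 Å at the reactant end and C8-C6 at 1.55 Å at the product end of the path. On the forming bond, the blind guess of 2.25 Å for C8-C6 at the saddle point turned out 0.13 Å too long. The forecast of 2.15 Å for C5-O3 lay 0.08 Å too long.

B: What do the bond orders say?

A: The bond orders are of Wiberg's kind, taken from GFN2-xTB. The two reacting bonds show C8-C6 with a bond order of 0.37 at the saddle and C5-O3 with a bond order of 0.32. The allyl chain has C11-C5 with a bond order of 1.48 and C8-C11 with a bond order of 1.44. On the ring side the structure shows O3-C4 with a bond order of 1.45, C6-C9 with a bond order of 1.25 and N12-N10 with a bond order of 1.53.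

B: What is the barrier?

A: Numbers mean gas-phase electronic energy, measured from the minimum on the reactant side, if nothing else is said. Energies and geometries stem from OrbMol v2, which is a neural network potential. The calculation finds a 44.8 kcal/mol barrier. The blind guess of 41.0 kcal/mol for the barrier lay 3.8 kcal/mol too low. The barrier rests on a single starting conformer.

B: And the product?

A: The step carries a reaction energy of 17.3 kcal/mol between the two end minima. The potential aims to copy ωB97M-V in def2-TZVPD. The energy of the saddle point was lowered by three tenths of a kcal/mol, to match DFT on similar steps.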